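Student: For `O[CH:3]=[O:7].C[C:4](C)=[C:2](C)C>>C[C:4]1(C)[C@H:3](O)[O:7][C:2]1(C)C`, how high is the barrier, and how much does the number depend on the level of theory?

Tutor: Start with the bonds. C4-C3 forms and C2-O7 forms, in the same step. C2-C4 drops to a single bond, and C3-O7 drops to a single bond. Now read the drawing. C2 and C4 each carry two methyl groups, and C3 carries a hydroxyl group and a hydrogen. The product has a ring of four atoms: C4, C3, O7 and C2. The hydroxyl group stays on C3, and every atom of the two reactants ends up in the product.

The calculation located the saddle point, where the reacting atoms form a ring of four atoms, at B3LYP-D3(BJ)/def2-SVP in gas phase. The minima on both sides were optimised there too. Every other level is a single point on those geometries. Two questions are open now. How high is this saddle point above the two separated molecules? And how far does that number differ from one level to another?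

A word on the counting: barriers are counted from the separated molecules; unless something else is named they are given in electronic energy, in the gas phase, at B3LYP-D3(BJ)/def2-SVP. On that footing the step has a barrier of 47.0 kcal/mol in electronic energy above the separated molecules at B3LYP-D3(BJ)/def2-SVP in the gas phase. Staying with the same basis set, the first single point gives a barrier of 54.0 kcal/mol in electronic energy above the separated molecules at B3LYP/def2-SVP//B3LYP-D3(BJ)/def2-SVP in the gas phase. The next single point yields a barrier of 49.2 kcal/mol in electronic energy above the separated molecules at M06-2X/def2-TZVP//B3LYP-D3(BJ)/def2-SVP in the gas phase. The remaining one, on the basis set of the one before it, comes to a barrier of 47.4 kcal/mol in electronic energy above the separated molecules at ωB97M-V/def2-TZVP//B3LYP-D3(BJ)/def2-SVP in the gas phase.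

Now set each of these against the level of the geometry, in the same order. In electronic energy in the gas phase, the change from B3LYP-D3(BJ)/def2-SVP to B3LYP/def2-SVP//B3LYP-D3(BJ)/def2-SVP raises the barrier, counted from the separated molecules, by 7.0 kcal/mol. For the next single point, in electronic energy in the gas phase, the change from B3LYP-D3(BJ)/def2-SVP to M06-2X/def2-TZVP//B3LYP-D3(BJ)/def2-SVP raises the barrier, counted from the separated molecules, by 2.3 kcal/mol. For the remaining one, in electronic energy in the gas phase, the change from B3LYP-D3(BJ)/def2-SVP to ωB97M-V/def2-TZVP//B3LYP-D3(BJ)/def2-SVP moves the barrier, counted from the separated molecules, by 0.5 kcal/mol, which counts as about the same.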